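What is on the page has to come before any opinion: `C/[CH:5]=[N:1]/N.[H]/N=[C:9](/N)[CH3:4]>>[H]/N=[C:9](\N)[N:1](N)[CH:5](C)[CH3:4]`.

The forecaster thought of an exchange through a cyclic array of four atoms, with a saturated carbon migrating between two centres. It reasoned that such a transfer was about the least favourable kind of sigma-bond exchange. The forecaster argued that C4 had no p orbital to ease a bridging arrangement, so both partial bonds to it would be long and weak. N1 would have to attack C9 while C9 was still losing its substituent. The forecaster judged that the nitrogens on C9 and the amino group on N1 could not rescue such a geometry. The forecaster inferred a single figure for the barrier from this picture. The forecaster pictured C4 roughly midway between C9 and C5, with both partial carbon-carbon bonds stretched. C4-C9 should be slightly the shorter of the two, because the leaving end would still profit from the nitrogens on C9 and the receiving end would only be starting to pyramidalize. The forecaster reasoned that one carbon-carbon sigma bond and one carbon-nitrogen pi bond would be traded for two new sigma bonds, so the step should be close to thermoneutral. The transition state should therefore be central.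

Before any of this can be tested, it has to be settled who is who. Partner A is `[H]/N=[C:9](\[CH3:4])N`, which bears C4 and C9, and partner B is `C/[CH:5]=[N:1]/N`, which bears N1 and C5. As drawn, C9 carries C4, an amino nitrogen and a doubly bonded nitrogen, while C5 is double-bonded to N1. In the product C5 bears C4 and a second methyl group, and N1 bears C9. C4-C5 forms. C9-N1 forms as well. C4-C9 breaks. C5-N1 drops to a single bond.

Does a true saddle point connect these two ends, and does anything stand between them? The calculation finds a single imaginary frequency of 733i cm-1, with the reacting atoms in a ring of four atoms. The path has a single stage.

Three things must now be asked of the geometry: where C4 stands, where N1 stands, and how much bond each distance represents. How far has C4 moved from C9? The optimised structure has a C4-C9 distance of 1.51 Å at the reactant end of the path and a C4-C9 distance of 2.09 Å at the transition state. The forecast of 2.08 Å for C4-C9 is 0.01 Å shorter than the calculated value and counts as a hit. How close has C4 come to C5? Two distances bear on it: a C4-C5 distance of 1.53 Å at the product end of the path and a C4-C5 distance of 2.48 Å at the transition state. The forecast of 2.15 Å for C4-C5 is 0.33 Å shorter than the calculated value. And the new bond at C9? For N1 the computed structures have a C9-N1 distance of 1.53 Å and a C9-N1 distance of 1.40 Å at the product end of the path.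

How much bond does each distance stand for? By bond order is meant the Wiberg bond order in the IAO basis, by charge the IAO charge, at B3LYP-D3(BJ)/def2-SVP. The calculation assigns C4-C5 with a bond order of 0.22 at the transition state, C9-N1 with a bond order of 0.81 and C4-C9 with a bond order of 0.46. Beside them stands C5-N1 with a bond order of 1.39. Measured against both ends, C4-C5 has made 22% of its change in bond order, and C9-N1 has made 74% of its change in bond order. C4-C9 has made 55% of its change in bond order. On average the three forming and breaking bonds stand at 50% of their change in bond order. One measure of the balance among the bonds is a synchronicity of 0.72 at the transition state. And the position of the saddle point as a whole? The blind forecast that the transition state would be central holds: the saddle point is central.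

Which bond moves ahead along the path? Along the path C9-N1 changes before C4-C5, and along the path C4-C9 lags behind C9-N1. What carries the motion across the saddle point? Of the stretching of the three forming and breaking bonds in the imaginary mode, C4-C9 makes up 64%. The other two shares complete the account: of the stretching of the three forming and breaking bonds in the imaginary mode, C4-C5 makes up 29%, and of the stretching of the three forming and breaking bonds in the imaginary mode, C9-N1 makes up 7%.

Which molecule gives charge, and which takes it? Partner A has taken up 0.31 e of charge at the transition state, and partner B has given up 0.31 e of charge at the transition state. Where does it sit? The migrating atom carries -0.42 e on C4 at the reactant end of the path and -0.60 e on C4 at the transition state. Its new neighbour carries -0.04 e on C5 at the reactant end of the path and 0.12 e on C5 at the transition state. Which pairing of frontier orbitals lies closer? The gap from the HOMO of partner A to the LUMO of partner B at B3LYP-D3(BJ)/def2-SVP, 6.7 eV, is smaller than the gap from the HOMO of partner B to the LUMO of partner A at B3LYP-D3(BJ)/def2-SVP, 7.0 eV.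

All of this still leaves the cost open. What does it take to bend the two molecules into this arrangement, and how high is the pass? Energies need a stated footing: barriers are counted from the separated molecules; unless something else is named they are given in electronic energy, in the gas phase, at ωB97M-V/def2-TZVP//B3LYP-D3(BJ)/def2-SVP. On the bending, the electronic distortion energy of partner A at B3LYP-D3(BJ)/def2-SVP in the gas phase, 103.2 kcal/mol, is larger than that of partner B, 17.8 kcal/mol. Their contact comes to an electronic interaction energy of -30.1 kcal/mol between the two distorted partners at the transition state at B3LYP-D3(BJ)/def2-SVP in the gas phase. What remains is the height itself. On the geometries optimised at B3LYP-D3(BJ)/def2-SVP, the saddle point's and those of the minima on both sides, the barrier in electronic energy above the separated molecules in the gas phase comes to 90.8 kcal/mol at B3LYP-D3(BJ)/def2-SVP, 99.5 kcal/mol at M06-2X/def2-TZVP and 98.5 kcal/mol at ωB97M-V/def2-TZVP. The blind forecast of 55.0 kcal/mol for the barrier in electronic energy above the separated molecules at ωB97M-V/def2-TZVP//B3LYP-D3(BJ)/def2-SVP in the gas phase lies 43.5 kcal/mol under the calculated value.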